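As drawn, the azide `C[N:8]=[N+:1]=[N-:7]` has two unlike ends: N8 carries a methyl group, N7 is the unsubstituted terminus, and N1 stands between them. The alkene `C/[CH:3]=[CH:9]\OC(F)(F)F` is also substituted at both ends: C3 bears a methyl group, and C9 bears the trifluoromethoxy group, with its oxygen bonded directly to that carbon. Either nitrogen end can meet either carbon end, and that gives a fork with two branches. In one branch, N8-C9 forms and N7-C3 forms, as in `C[N:8]=[N+:1]=[N-:7].C/[CH:3]=[CH:9]\OC(F)(F)F>>C[N:8]1[N:1]=[N:7][C@@H:3](C)[C@H:9]1OC(F)(F)F`, and the product is `C[C@@H:3]1[N:7]=[N:1][N:8](C)[C@@H:9]1OC(F)(F)F`, with the trifluoromethoxy-bearing carbon at substituted nitrogen. In the other branch, N8-C3 forms and N7-C9 forms, as in `C[N:8]=[N+:1]=[N-:7].C/[CH:3]=[CH:9]\OC(F)(F)F>>C[N:8]1[N:1]=[N:7][C@H:9](OC(F)(F)F)[C@@H:3]1C`, and the product is `C[C@H:3]1[C@@H:9](OC(F)(F)F)[N:7]=[N:1][N:8]1C`, with the trifluoromethoxy-bearing carbon at terminal nitrogen. Both products are five-membered rings built from N8, N1, N7, C3 and C9. In both, C3-C9 drops to a single bond and N8-N1 drops to a single bond. Each path is named below by where the trifluoromethoxy-bearing carbon ends up, and the discussion concerns these two computed paths alone.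

The forecaster reasoned that the oxygen on C9 would polarize the double bond. The forecaster expected that the trifluoromethyl group would temper the donation from that oxygen. C3 would then be the nucleophilic end of the alkene, and C9 would be its electrophilic end. On the azide, N7 should be the electrophilic end and N8 the better donor. The forecaster reasoned that donation from the alkene to the azide would dominate. That should join C3 to N7 and C9 to N8. The forecaster thought that the trifluoromethoxy group would argue mildly against this pairing, but that electronic matching would outweigh it. The forecaster expected that the path with the trifluoromethoxy-bearing carbon at substituted nitrogen would have the lower barrier. Weakened donation from the oxygen should soften the polarization, and the forecaster guessed the size of the gap from that softening.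

Unless the sentence names something else, read every energy as electronic energy at ωB97M-V/def2-TZVP on geometries from B3LYP-D3(BJ)/def2-SVP in the gas phase and every barrier as measured from the separated molecules. The blind forecast that the trifluoromethoxy-bearing carbon at substituted nitrogen path would have the lower barrier holds: the barrier in electronic energy above the separated molecules at ωB97M-V/def2-TZVP//B3LYP-D3(BJ)/def2-SVP in the gas phase on the trifluoromethoxy-bearing carbon at substituted nitrogen path, 20.7 kcal/mol, is lower than that on the trifluoromethoxy-bearing carbon at terminal nitrogen path, 22.4 kcal/mol. On the size of the separation, the blind forecast of 2.5 kcal/mol for the gap by which the trifluoromethoxy-bearing carbon at substituted nitrogen path would lie below the other, both barriers taken in electronic energy above the separated molecules at ωB97M-V/def2-TZVP//B3LYP-D3(BJ)/def2-SVP in the gas phase, came out 0.8 kcal/mol too large, which counts as a hit. The trifluoromethoxy-bearing carbon at substituted nitrogen path is favoured over the trifluoromethoxy-bearing carbon at terminal nitrogen path, of the paths computed, and the barrier in electronic energy above the separated molecules at ωB97M-V/def2-TZVP//B3LYP-D3(BJ)/def2-SVP in the gas phase of the trifluoromethoxy-bearing carbon at terminal nitrogen path lies 1.7 kcal/mol above that of the trifluoromethoxy-bearing carbon at substituted nitrogen path.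

What separates the two saddle points? Each has the reacting atoms in a ring of five atoms, and the two new bonds can be followed in each. The bond orders are of Wiberg's kind, in the IAO basis and the charges are IAO charges, at B3LYP-D3(BJ)/def2-SVP. N8-C9 stands at 31% of its change in bond order at the transition state of the trifluoromethoxy-bearing carbon at substituted nitrogen path, and N7-C3 stands at 37% of its change in bond order. N8-C3 stands at 34% of its change in bond order at the transition state of the trifluoromethoxy-bearing carbon at terminal nitrogen path, and N7-C9 stands at 36% of its change in bond order. At the transition state of the trifluoromethoxy-bearing carbon at terminal nitrogen path, N7-C9 and N8-C3 are about equally far along. Across the pair, the transition state is early in both paths. The nitrogen ends offer one comparison: the two paths are about the same in the charge on N8 and the charge on N7, all at the transition state.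

The alkene carbons come next. One saddle point has a charge of 0.05 e on C9 at the transition state of the trifluoromethoxy-bearing carbon at substituted nitrogen path and a charge of -0.15 e on C3. The other has a charge of 0.02 e on C9 at the transition state of the trifluoromethoxy-bearing carbon at terminal nitrogen path and a charge of -0.11 e on C3.

Turning to the two ring products, the reaction energy in electronic energy between the separate, relaxed molecules of the two sides at ωB97M-V/def2-TZVP//B3LYP-D3(BJ)/def2-SVP in the gas phase on the trifluoromethoxy-bearing carbon at substituted nitrogen path, -36.6 kcal/mol, is lower than that on the trifluoromethoxy-bearing carbon at terminal nitrogen path, -31.5 kcal/mol. The same pair of saddle points can be read once more: the barrier in electronic energy above the separated molecules at B3LYP-D3(BJ)/def2-SVP in the gas phase on the trifluoromethoxy-bearing carbon at terminal nitrogen path, 16.5 kcal/mol, is higher than that on the trifluoromethoxy-bearing carbon at substituted nitrogen path, 14.3 kcal/mol.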